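`CO[C:9]([CH:1]=[CH2:2])=[CH2:4].O=C[C:8](F)=[CH2:3]`

How high is the barrier of this step, and how far does that number differ from one level of theory to another?

Start with the ring of six reacting atoms at the saddle point, C1, C2, C3, C8, C4 and C9, in the reaction as drawn: `CO[C:9]([CH:1]=[CH2:2])=[CH2:4].O=C[C:8](F)=[CH2:3]>>CO[C:9]1=[CH:1][CH2:2][CH2:3][C@:8](F)(C=O)[CH2:4]1`. Reading the two sides, C2-C3 and C4-C8 are the two new bonds. C1-C9 rises to a double bond, C2-C1 drops to a single bond, C9-C4 drops to a single bond and C3-C8 drops to a single bond. The fluorine and the formyl group stay on C8, and the methoxy group stays on C9. As drawn, from left to right, this step is a Diels-Alder reaction. The saddle point is endo, with formyl as the reference group, and s-cis.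

The saddle point and the minima on both sides were optimised at B3LYP-D3(BJ)/def2-SVP, and every other level here is a single point on those geometries. What barrier does each level give? What reaction energy? And how large is each shift against the geometry's own level?

Unless something else is named, barriers are counted from the separated molecules and given in electronic energy, in the gas phase, at B3LYP-D3(BJ)/def2-SVP. The optimised saddle point has a 9.9 kcal/mol barrier above the separated molecules, in electronic energy at B3LYP-D3(BJ)/def2-SVP in the gas phase. Now take the single points, one functional after another. The first yields a 17.9 kcal/mol barrier above the separated molecules, in electronic energy at B3LYP/6-31G(d)//B3LYP-D3(BJ)/def2-SVP in the gas phase. A second functional, on that same basis set, yields a 13.4 kcal/mol barrier above the separated molecules, in electronic energy at M06-2X/6-31G(d)//B3LYP-D3(BJ)/def2-SVP in the gas phase. This functional on another basis set comes out with a 17.0 kcal/mol barrier above the separated molecules, in electronic energy at M06-2X/def2-TZVP//B3LYP-D3(BJ)/def2-SVP in the gas phase. A third functional appears with two basis sets, and the calculation places the first case at a 14.8 kcal/mol barrier above the separated molecules, in electronic energy at ωB97X-D/def2-SVP//B3LYP-D3(BJ)/def2-SVP in the gas phase. The second case comes out at a 16.7 kcal/mol barrier above the separated molecules, in electronic energy at ωB97X-D/6-311+G(d,p)//B3LYP-D3(BJ)/def2-SVP in the gas phase.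

Now the reaction energies, in the same order. The geometry's own level yields a reaction energy that comes to -47.7 kcal/mol between the separate, relaxed molecules of the two sides, in electronic energy at B3LYP-D3(BJ)/def2-SVP in the gas phase. The first single point has a reaction energy that comes to -41.1 kcal/mol between the separate, relaxed molecules of the two sides, in electronic energy at B3LYP/6-31G(d)//B3LYP-D3(BJ)/def2-SVP in the gas phase. The second has a reaction energy that comes to -53.6 kcal/mol between the separate, relaxed molecules of the two sides, in electronic energy at M06-2X/6-31G(d)//B3LYP-D3(BJ)/def2-SVP in the gas phase. The third has a reaction energy that comes to -47.9 kcal/mol between the separate, relaxed molecules of the two sides, in electronic energy at M06-2X/def2-TZVP//B3LYP-D3(BJ)/def2-SVP in the gas phase. The fourth has a reaction energy that comes to -55.0 kcal/mol between the separate, relaxed molecules of the two sides, in electronic energy at ωB97X-D/def2-SVP//B3LYP-D3(BJ)/def2-SVP in the gas phase. The fifth has a reaction energy that comes to -50.5 kcal/mol between the separate, relaxed molecules of the two sides, in electronic energy at ωB97X-D/6-311+G(d,p)//B3LYP-D3(BJ)/def2-SVP in the gas phase.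

Now the shifts of the barrier, with the single points in that order once more. For the first single point, going from B3LYP-D3(BJ)/def2-SVP to B3LYP/6-31G(d)//B3LYP-D3(BJ)/def2-SVP, in electronic energy in the gas phase, raises the barrier, counted from the separated molecules, by 8.0 kcal/mol. For the second, going from B3LYP-D3(BJ)/def2-SVP to M06-2X/6-31G(d)//B3LYP-D3(BJ)/def2-SVP, in electronic energy in the gas phase, raises the barrier, counted from the separated molecules, by 3.5 kcal/mol. For the third, going from B3LYP-D3(BJ)/def2-SVP to M06-2X/def2-TZVP//B3LYP-D3(BJ)/def2-SVP, in electronic energy in the gas phase, raises the barrier, counted from the separated molecules, by 7.1 kcal/mol. For the fourth, going from B3LYP-D3(BJ)/def2-SVP to ωB97X-D/def2-SVP//B3LYP-D3(BJ)/def2-SVP, in electronic energy in the gas phase, raises the barrier, counted from the separated molecules, by 4.9 kcal/mol. For the fifth, going from B3LYP-D3(BJ)/def2-SVP to ωB97X-D/6-311+G(d,p)//B3LYP-D3(BJ)/def2-SVP, in electronic energy in the gas phase, raises the barrier, counted from the separated molecules, by 6.8 kcal/mol.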